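Question: which bonds change in `C[C@H:2]1[O:5][CH:6]=[C:3]1Oc1ccccc1>>C/[CH:2]=[C:3](\Oc1ccccc1)[CH:6]=[O:5]`, and what barrier does this step have?

In the reactant, C2 carries a methyl group and a hydrogen, and its configuration is drawn as fixed. Its ring neighbour C3 carries a phenoxy group, attached through the phenoxy oxygen, and has no hydrogen. C6 carries one hydrogen, and O5 carries no substituent and links C2 to C6. The ring of the reactant has four atoms, and its one double bond joins C6 to C3. Reactant and product are isomers, and both are drawn neutral.

The step drawn here, read from left to right, is a four-electron ring opening of a 2H-oxete.

One bond breaks: O5-C2, the ring bond between the oxygen and the carbon with the methyl group. This break opens the ring, and the remaining three changes lie in bonds present in the reactant. C6-C3 drops to a single bond. O5-C6 rises to a double bond. C3-C2 rises to a double bond. Every hydrogen stays on its carbon, the methyl group stays on C2, and the phenoxy group stays on C3, with its phenyl ring drawn unchanged on both sides of the arrow.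

The product `C/[CH:2]=[C:3](/[CH:6]=[O:5])Oc1ccccc1` is an open chain, an unsaturated aldehyde. Its formyl group, made up of C6 and O5, hangs on C3. C2 has lost its stereocentre and is now an alkene carbon, and the drawn double bond places the methyl group on the side of the phenoxy group, across from the formyl group.

Both barriers count from the reactant at its lowest located minimum, at B3LYP-D3(BJ)/def2-SVP in the gas phase, with geometries and harmonic frequencies of that level; in this class one molecule passes through the saddle point. Zero-point energy is what a molecule's vibrations keep at absolute zero; a barrier takes in its change from starting point to saddle point. In electronic energy 23.5 kcal/mol, with zero-point energy 21.5 kcal/mol: this reaction's correction comes to -2.0 kcal/mol. Over 212 counted reactions of the class: a median of -1.8 kcal/mol, -2.0 kcal/mol to -1.3 kcal/mol for four in five. Taking 1.8 kcal/mol off the electronic barrier of each of these reactions gave the one with zero-point energy to within 0.5 kcal/mol in at least four cases in five: the margin to keep. 23.5 kcal/mol less 1.8 kcal/mol leaves 21.7 kcal/mol; computed: 21.5 kcal/mol; the gap, 0.2 kcal/mol, lies inside the margin.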